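`C=CC[N+:4](=[CH2:1])[O-:9].CC[C:6](C)=[CH2:7]`

The bonds of this step change in a ring of five reacting atoms at the saddle point, C1, N4, O9, C7 and C6, in the reaction `C=CC[N+:4](=[CH2:1])[O-:9].CC[C:6](C)=[CH2:7]>>C=CC[N:4]1[CH2:1][C@@:6](C)(CC)[CH2:7][O:9]1`. As drawn, from left to right, this step is a 1,3-dipolar cycloaddition of a nitrone to an alkene. In `C=CC[N+:4](=[CH2:1])[O-:9]`, N4 carries the formal positive charge, is double-bonded to the methylene carbon C1 and single-bonded to O9, which carries the formal negative charge; N4 also bears a three-carbon chain that ends in a terminal double bond. In `[CH2:7]=[C:6](C)CC`, C6 bears a methyl and an ethyl group and is double-bonded to the methylene carbon C7. Two bonds form, C1-C6 and O9-C7. C1-N4 drops to a single bond, and C6-C7 drops to a single bond. The product `C=CC[N:4]1[CH2:1][C@@:6](C)(CC)[CH2:7][O:9]1` contains a ring of five atoms, N4, C1, C6, C7 and O9, with the methyl and ethyl groups on C6, and the chain on N4 keeps its double bond. The methyl group on C6 is the reference group for the shape of the transition state, which is exo.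

The saddle point and the minima on both sides were optimised at B3LYP-D3(BJ)/def2-SVP in the gas phase, and every other level named below is a single point on that one set of structures. How high is the barrier at the geometry's own level, and what is the reaction energy? How far do these numbers differ at the other levels? In what comes next, energies are given in electronic energy at B3LYP-D3(BJ)/def2-SVP in the gas phase and a barrier is counted from the separated molecules, unless something else is named. For the step as drawn, the calculation has a 12.1 kcal/mol barrier at B3LYP-D3(BJ)/def2-SVP in the gas phase, in electronic energy, above the separated molecules. From the reactants to the product comes a reaction energy of -28.2 kcal/mol at B3LYP-D3(BJ)/def2-SVP in the gas phase, in electronic energy, between the separate, relaxed molecules of the two sides.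

Take first the level that shares its basis set with the geometry's own, B3LYP/def2-SVP. The single point on the saddle point and the minima returns a 21.5 kcal/mol barrier at B3LYP/def2-SVP//B3LYP-D3(BJ)/def2-SVP in the gas phase, in electronic energy, above the separated molecules. Beside it stands a reaction energy of -20.2 kcal/mol at B3LYP/def2-SVP//B3LYP-D3(BJ)/def2-SVP in the gas phase, in electronic energy, between the separate, relaxed molecules of the two sides. Set against B3LYP-D3(BJ)/def2-SVP, B3LYP/def2-SVP//B3LYP-D3(BJ)/def2-SVP raises the barrier, counted from the separated molecules, by 9.4 kcal/mol; both barriers are in electronic energy in the gas phase.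

Next comes M06-2X/6-31G(d), a level with another functional and another basis set. Its single points yield a 13.6 kcal/mol barrier at M06-2X/6-31G(d)//B3LYP-D3(BJ)/def2-SVP in the gas phase, in electronic energy, above the separated molecules. For the two sides of the step there is a reaction energy of -38.5 kcal/mol at M06-2X/6-31G(d)//B3LYP-D3(BJ)/def2-SVP in the gas phase, in electronic energy, between the separate, relaxed molecules of the two sides. Set against B3LYP-D3(BJ)/def2-SVP, M06-2X/6-31G(d)//B3LYP-D3(BJ)/def2-SVP raises the barrier, counted from the separated molecules, by 1.5 kcal/mol; both barriers are in electronic energy in the gas phase.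

The remaining level, again with another functional and another basis set, yields on the same structures a 19.2 kcal/mol barrier at ωB97X-D/def2-TZVP//B3LYP-D3(BJ)/def2-SVP in the gas phase, in electronic energy, above the separated molecules. Between reactants and product it places a reaction energy of -28.4 kcal/mol at ωB97X-D/def2-TZVP//B3LYP-D3(BJ)/def2-SVP in the gas phase, in electronic energy, between the separate, relaxed molecules of the two sides. Set against B3LYP-D3(BJ)/def2-SVP, ωB97X-D/def2-TZVP//B3LYP-D3(BJ)/def2-SVP raises the barrier, counted from the separated molecules, by 7.1 kcal/mol; both barriers are in electronic energy in the gas phase.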